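Which groups sit on the reacting atoms? In `COC(=O)Oc1ccc[n:5]c1.C[C:9](=[O:3])[O:1][OH:8]>>COC(=O)Oc1ccc[n+:5]([O-:8])c1.C[C:9]([OH:3])=[O:1]`, N5 is the nitrogen of a six-membered ring, and its only neighbours are two ring carbons, each bearing hydrogen. O8 is the end oxygen of a peroxy unit, bonded to O1 and to H8.

The step drawn here, read from left to right, is an oxidation of a pyridine at nitrogen to its N-oxide by a peracid.

What else does the ring carry? The ring of `COC(=O)Oc1ccc[n:5]c1` has one substituent, a methyl carbonate group, attached through oxygen to a ring carbon. One ring carbon stands between that carbon and N5.

What is the partner? `C[C:9](=[O:3])[O:1][OH:8]` is peracetic acid. Its C9 bears a methyl group, is double-bonded to O3 and is single-bonded to O1. O1 and O3 thus stand on the same carbon, and O1 carries the peroxy link to O8.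

Which bonds form and break? Two bonds form and two break. O8 passes from O1 to N5: O8-O1 breaks and N5-O8 forms. In `COC(=O)Oc1ccc[n+:5]([O-:8])c1`, N5 carries a formal positive charge and O8 a formal negative charge. H8 passes from O8 to O3: O8-H8 breaks and H8-O3 forms.

What becomes of the two oxygens on C9? O1-C9 rises to a double bond and C9-O3 drops to a single bond. The second product, `C[C:9](=[O:1])[OH:3]`, is acetic acid, with the former H8 on O3 and with O1 as its carbonyl oxygen.

Every barrier here is an electronic energy at B3LYP-D3(BJ)/def2-SVP; every structure stays as optimised in the gas phase; a solvent model changes the energy alone; the zero of every barrier is the separated molecules. This step has a barrier of 8.9 kcal/mol in a conductor-like polarizable continuum model of acetonitrile and one of 10.2 kcal/mol in the SMD (solvation model based on density) continuum model of acetonitrile, and the shift is +1.3 kcal/mol. In the class as counted, 55 steps, eight of ten shifts lie from +0.9 kcal/mol to +1.7 kcal/mol, around a median of +1.4 kcal/mol; this step is one of the counted; it lies within that span. When a further step of the class is taken up, the class's rule gives that step's barrier in the SMD model of acetonitrile as the one in the conductor-like model of acetonitrile plus 1.4 kcal/mol, in most cases within 0.5 kcal/mol, the farthest that the span runs from its median; that margin is on the change of model alone. On the present step 8.9 kcal/mol plus 1.4 kcal/mol comes out at 10.3 kcal/mol; the calculation in the SMD model of acetonitrile gives 10.2 kcal/mol; the two lie 0.1 kcal/mol apart, inside the margin; without the 1.4 kcal/mol of the rule the gap is 1.3 kcal/mol.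

How often such an estimate holds was counted on some computed cases of the class; for further cases it may hold less often.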